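Let us put the reaction on the board: `CO[C:6](=[CH2:9])[O:7][CH2:1]/[CH:3]=[CH:8]/C(C)C>>CO[C:6]([CH2:9][C@H:8](C(C)C)[CH:3]=[CH2:1])=[O:7]`. As drawn, the reactant is a ketene acetal: one carbon carries a terminal methylene, a methoxy group and an allylic oxygen, and the allyl chain ends in an isopropyl group. The product is a methyl ester with a vinyl group on the carbon next to the isopropyl group. One bond forms, C9-C8, and one bond breaks, O7-C1. The reacting atoms close a ring of six at the transition state, a boat.

In the order reactant end of the path, transition state, product end, the bonds that change have these Wiberg orders (IAO basis, at B3LYP-D3(BJ)/def2-SVP): C9-C8 0.00, 0.22, 0.96; O7-C1 0.92, 0.45, 0.00; C6-O7 1.05, 1.33, 1.80; C1-C3 1.02, 1.35, 1.97; C9-C6 1.75, 1.50, 0.97; C3-C8 1.91, 1.56, 1.02.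

O7-C1 is the link from the acetal oxygen to the allylic methylene, and C9-C8 joins the terminal methylene to the alkene carbon that bears the isopropyl group; in the calculation, among the bonds that form or break the one furthest along at the transition state is O7-C1, which breaks, at 52% of its change in bond order; the one least far along is C9-C8, which forms, at 23%.

The synchronicity at the transition state is 0.62: it is counted only over the bonds that form or break (C9-C8 and O7-C1), not over those that only change their order, and 1 would mean that all of them have gone through the same share of their change in bond order.

Again reactant end, transition state, product end of the path: the labelled atoms' IAO charges, at B3LYP-D3(BJ)/def2-SVP, in e: C9 -0.46, -0.39, -0.29; C6 0.39, 0.43, 0.51; O7 -0.35, -0.45, -0.45; C1 -0.04, -0.11, -0.29; C3 -0.16, -0.20, -0.13; C8 -0.12, -0.05, -0.09.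

O7 is the oxygen that sits between the acetal carbon and the allyl chain in the reactant and stands as the carbonyl oxygen of the ester in the product, and we see that among the labelled atoms O7 has become more negative by 0.10 e on the way to the transition state, more than any other.

Of the whole shift in charge on the labelled atoms about half lies before the transition state.

Reactant end of the path, transition state, product end: in that order, the sum of the Wiberg orders of the changing bonds that end at one atom: O7 (O7-C1 and C6-O7): 1.97, 1.78, 1.80, the transition state's neither the lowest nor the highest of the three by as much as 0.10.

For the climb from the ketene acetal to the six-membered boat, the calculation finds a 25.2 kcal/mol barrier in electronic energy above the reactant at its lowest located minimum at ωB97M-V/def2-TZVP//B3LYP-D3(BJ)/def2-SVP in the gas phase.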